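The work of this step lies in one bond to make and one to break, each named by its atom labels in the drawn reaction, `C[C:7](=[O:2])[CH2:9][B:1](Cl)Cl>>C[C:7]([O:2][B:1](Cl)Cl)=[CH2:9]`. The step drawn here, read from left to right, is a 1,3-shift of boron from carbon to oxygen in an alpha-boryl ketone.

On the left, `C[C:7](=[O:2])[CH2:9][B:1](Cl)Cl` is a ketone: C7 bears a methyl group and a double bond to O2, and its other neighbour is the methylene carbon C9. C9 carries B1, and B1 carries two chlorine atoms, which makes a dichloroboryl group on that methylene carbon. On the right, `[CH2:9]=[C:7](C)[O:2][B:1](Cl)Cl` is an enol form capped on O2 by the dichloroboryl group, with O2 between C7 and B1 and with C9 as a methylene end on C7. B1-O2 is the new bond, and B1-C9 is lost. C9-C7 rises to a double bond. C7-O2 drops to a single bond. Both molecules hold the same atoms, and neither holds a ring.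

The comparison is of electronic energies in the gas phase; both levels are run on one set of geometries, from B3LYP-D3(BJ)/def2-SVP; each reaction energy is taken between the reactant and the product, each at its lowest located minimum. This step's reaction energy reads -17.0 kcal/mol at M06-2X/def2-TZVP and -14.3 kcal/mol at ωB97M-V/def2-TZVP: a shift of +2.7 kcal/mol. Within the class, over 68 counted steps, the shift has a median of +2.8 kcal/mol, eight of ten from +2.5 kcal/mol to +3.6 kcal/mol; this step, one of those counted, lies inside that span. For a further step of this class, add 2.8 kcal/mol to the value at M06-2X/def2-TZVP, and the result estimates its reaction energy at ωB97M-V/def2-TZVP, usually to within 0.8 kcal/mol (how far the span above reaches from its median); such a margin covers the move from one level to the other and says nothing of the error left at the second. Applied to this step, the rule turns -17.0 kcal/mol into -14.2 kcal/mol (plus 2.8 kcal/mol); the value computed at ωB97M-V/def2-TZVP is -14.3 kcal/mol; the difference, 0.1 kcal/mol, is inside the margin.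

How often such an estimate holds was counted on some computed cases of the class; for further cases it may hold less often.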